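`CO[C:7]1=[CH:2][C@H:4](Cc2ccccc2)[C:1]1=O`

I start with what the drawing gives me. The starting material is a four-membered ring. C1 is the carbonyl carbon of the ring. C7, bonded to C1, carries the methoxy group and is double-bonded to C2. C2 carries one hydrogen, and C4, bonded to both C2 and C1, carries a hydrogen and the benzyl group. The reaction as drawn is `CO[C:7]1=[CH:2][C@H:4](Cc2ccccc2)[C:1]1=O>>CO[C:7](/[CH:2]=[CH:4]\Cc1ccccc1)=[C:1]=O`.

Reading across the arrow, C1-C4 breaks, and that is the one bond that goes. C1-C7 rises to a double bond, so C1 ends up as the middle carbon of a ketene, between its oxygen and C7. C7-C2 drops to a single bond, and C2-C4 rises to a double bond. The methoxy group stays on C7, and the benzyl group stays on C4, which is now the far end of an open chain.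

As drawn, from left to right, this step is an electrocyclic ring opening of a cyclobutenone to a vinylketene.

The saddle point and the minima on both sides were optimised at B3LYP-D3(BJ)/def2-SVP in gas phase, and every other level here is a single point on those structures. Before I copy a barrier into my notes, I have two questions. How much does the number change with the level used? And how high is the barrier at each one? Read every energy as electronic energy at B3LYP-D3(BJ)/def2-SVP in the gas phase unless the sentence names something else, and every barrier as measured from the reactant at its lowest located minimum.

Start with the dispersion term. At B3LYP-D3(BJ)/def2-SVP, in electronic energy, the D3(BJ) dispersion term lowers the barrier, counted from the reactant at its lowest located minimum, by 2.4 kcal/mol. Now change the basis set alone. Set against B3LYP-D3(BJ)/def2-SVP, B3LYP-D3(BJ)/6-31G(d)//B3LYP-D3(BJ)/def2-SVP moves the barrier, counted from the reactant at its lowest located minimum, by 0.0 kcal/mol, which counts as about the same, both in electronic energy in the gas phase. Two levels remain, each with another functional and another basis set. Set against B3LYP-D3(BJ)/def2-SVP, M06-2X/6-31G(d)//B3LYP-D3(BJ)/def2-SVP raises the barrier, counted from the reactant at its lowest located minimum, by 5.1 kcal/mol, both in electronic energy in the gas phase. The last one completes the set of shifts: set against B3LYP-D3(BJ)/def2-SVP, PBE0-D3(BJ)/def2-TZVP//B3LYP-D3(BJ)/def2-SVP raises the barrier, counted from the reactant at its lowest located minimum, by 2.3 kcal/mol, both in electronic energy in the gas phase.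

So what figure goes in my notes beside each level for breaking C1-C4? Keeping the structures of the saddle point and of the minima on both sides as B3LYP-D3(BJ)/def2-SVP gave them, the barrier in electronic energy above the reactant at its lowest located minimum in the gas phase is 33.3 kcal/mol at B3LYP-D3(BJ)/def2-SVP, 35.7 kcal/mol at B3LYP/def2-SVP, 33.3 kcal/mol at B3LYP-D3(BJ)/6-31G(d), 38.4 kcal/mol at M06-2X/6-31G(d) and 35.6 kcal/mol at PBE0-D3(BJ)/def2-TZVP.

Now the other end of the path: where does the open-chain ketene lie against the ring? The geometry's own level gives a reaction energy of 11.9 kcal/mol at B3LYP-D3(BJ)/def2-SVP in the gas phase, in electronic energy, between the reactant and the product, each at its lowest located minimum. Beside it stands a reaction energy of 10.6 kcal/mol at B3LYP/def2-SVP//B3LYP-D3(BJ)/def2-SVP in the gas phase, in electronic energy, between the reactant and the product, each at its lowest located minimum. Next comes a reaction energy of 13.4 kcal/mol at B3LYP-D3(BJ)/6-31G(d)//B3LYP-D3(BJ)/def2-SVP in the gas phase, in electronic energy, between the reactant and the product, each at its lowest located minimum. After that comes a reaction energy of 15.6 kcal/mol at M06-2X/6-31G(d)//B3LYP-D3(BJ)/def2-SVP in the gas phase, in electronic energy, between the reactant and the product, each at its lowest located minimum. The last entry in my notes is a reaction energy of 15.8 kcal/mol at PBE0-D3(BJ)/def2-TZVP//B3LYP-D3(BJ)/def2-SVP in the gas phase, in electronic energy, between the reactant and the product, each at its lowest located minimum.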